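Start with the groups you can read off the left side. In `CC(=O)[C:6]#[N+:7][O-:4]`, a nitrile oxide, C6 carries an acetyl group and is triply bonded to N7, which bears a positive formal charge and holds O4 with its negative formal charge. In `CS[C:1]#[C:5]C`, an alkyne, C1 carries a methylthio group through its sulfur and C5 carries a methyl group. Written as one step, that is `CC(=O)[C:6]#[N+:7][O-:4].CS[C:1]#[C:5]C>>CS[c:1]1[o:4][n:7][c:6](C(C)=O)[c:5]1C`. The step drawn here, read from left to right, is a 1,3-dipolar cycloaddition of a nitrile oxide to an alkyne.

Which end meets which? C6-C5 forms, joining the carbon with the acetyl group to the carbon with the methyl group, and O4-C1 forms, joining the oxygen to the carbon with the sulfur on it. What do you get on the right? The product `CS[c:1]1[o:4][n:7][c:6](C(C)=O)[c:5]1C` is a single five-membered ring of O4, N7, C6, C5 and C1, with oxygen and nitrogen as neighbours. Is any bond gone? No atom leaves, and the drawing has no bond that breaks: C6-N7, triple on the left, is drawn as a double bond in the ring, and C5-C1, also triple on the left, is drawn as a double bond there too. The formal charges on N7 and O4 are gone.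

A reaction energy is the difference between the separate, relaxed molecules of the two sides; the geometries come from B3LYP-D3(BJ)/def2-SVP and stay the same at both levels; the comparison is of electronic energies in the gas phase. The reaction energy of this step is -81.5 kcal/mol at M06-2X/def2-TZVP, -86.1 kcal/mol at ωB97M-V/def2-TZVP; the shift is -4.6 kcal/mol. In this class, with 231 steps counted, the median shift is -4.8 kcal/mol, with eight of ten between -5.4 kcal/mol and -3.9 kcal/mol; this step, one of those counted, lies inside that span. Given a further step of the class, take 4.8 kcal/mol off its reaction energy at M06-2X/def2-TZVP to estimate the one at ωB97M-V/def2-TZVP; the margin is 0.9 kcal/mol, that span's farthest reach from its median; that margin is on the change of level alone. Applied to this step, the rule turns -81.5 kcal/mol into -86.3 kcal/mol (less 4.8 kcal/mol); the value computed at ωB97M-V/def2-TZVP is -86.1 kcal/mol, a gap of 0.2 kcal/mol, inside the margin.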